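Let us start with what the drawing gives us. The alkene `N#CC[C:5]1=[CH:1]CCCC1` is a cyclohexene whose double bond joins C5 and C1; C5 carries the cyanomethyl group and C1 carries a hydrogen. Its partner is nitrous oxide, `[N-:4]=[N+:2]=[O:6]`, with O6 at one end, N4 at the other and N2 between them. We draw the reaction as `[N-:4]=[N+:2]=[O:6].N#CC[C:5]1=[CH:1]CCCC1>>N#CC[C@:5]12CCCC[C@H:1]1[O:6][N:2]=[N:4]2`. Two bonds form, O6-C1 and N4-C5, and the new ring holds O6, N2, N4, C5 and C1. C1-C5 drops to a single bond, and so does O6-N2.

Our second member is `CCO[C:5]1=[CH:1]CCCC1`, drawn the same way with an ethoxy group on C5 in place of the cyanomethyl group. That is the one change, and it sits on C5 itself, an atom that gains a bond. In the cyanomethyl member a methylene stands between the ring and the cyano group; in the ethoxy member the oxygen is attached straight to C5.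

Let us hear what the forecaster reasoned from the structures alone. The forecaster reasoned that the barrier would depend mainly on how electron-rich the alkene would be. It thought the cyano group would pull electron density through the methylene and slightly lower the filled orbital of the alkene. It expected the ethoxy group to raise that orbital strongly through its lone pair. The forecaster pictured electron density flowing from the alkene toward the dipole and leaving positive character on C5. The ethoxy oxygen should stabilize that character directly, while the cyanomethyl group should offer nothing of the kind. The forecaster concluded that the ethoxy member would have the lower barrier and named a definite gap between the two.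

The setting, unless another is named: electronic energy, ωB97M-V/def2-TZVP//B3LYP-D3(BJ)/def2-SVP, the gas phase, with a barrier measured from the separated molecules. The blind forecast that the ethoxy member would have the lower barrier does not hold: the barrier in electronic energy above the separated molecules at ωB97M-V/def2-TZVP//B3LYP-D3(BJ)/def2-SVP in the gas phase for the ethoxy member, 34.0 kcal/mol, is higher than that for the cyanomethyl member, 30.4 kcal/mol. As for the size of the separation, the blind forecast of 4.0 kcal/mol for the gap by which the ethoxy member would lie below the other, both barriers taken in electronic energy above the separated molecules at ωB97M-V/def2-TZVP//B3LYP-D3(BJ)/def2-SVP in the gas phase, came out 7.6 kcal/mol too large. With the ethoxy group on C5, the barrier in electronic energy above the separated molecules at ωB97M-V/def2-TZVP//B3LYP-D3(BJ)/def2-SVP in the gas phase of the ethoxy member lies 3.6 kcal/mol above that of the cyanomethyl member.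

Now we turn to the two saddle points. The group we changed stands on C5. The bond to ask about next is N4-C5. N4-C5 at the transition state of the cyanomethyl member, 2.00 Å, is shorter than that bond at the transition state of the ethoxy member, 2.05 Å. We move across the alkene to C1, which carries the hydrogen in both members. The partner bond there is O6-C1. O6-C1 at the transition state of the cyanomethyl member, 2.11 Å, is longer than that bond at the transition state of the ethoxy member, 2.04 Å.

How far has each bond travelled by the saddle point? We need one convention on the board for that. The bond orders are of Wiberg's kind, in the IAO basis, at B3LYP-D3(BJ)/def2-SVP. The two members are about the same in the share of its change in bond order that O6-C1 has made and the share of its change in bond order that N4-C5 has made, all at the transition state. Where do the two saddle points stand along the path? The transition state is central in both members.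

We carry on to the end of the step, the bicyclic product of each member, `N#CC[C@]12CCCC[C@H]1ON=N2` and `CCO[C@]12CCCC[C@H]1ON=N2`. The reaction energy in electronic energy between the separate, relaxed molecules of the two sides at ωB97M-V/def2-TZVP//B3LYP-D3(BJ)/def2-SVP in the gas phase for the cyanomethyl member, -11.7 kcal/mol, is lower than that for the ethoxy member, -10.3 kcal/mol. We also look back at the two barriers on the method that built the geometries: the barrier in electronic energy above the separated molecules at B3LYP-D3(BJ)/def2-SVP in the gas phase for the cyanomethyl member, 24.7 kcal/mol, is lower than that for the ethoxy member, 28.7 kcal/mol.

And the O6-C1 distance at the transition state, does it go along with the barrier in this pair?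

In this pair the lower barrier in electronic energy above the separated molecules at ωB97M-V/def2-TZVP//B3LYP-D3(BJ)/def2-SVP in the gas phase goes with the longer O6-C1 distance at the transition state.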